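Where on its path does the saddle point of the reaction `C[C:8]#[N+:9][S-:5].FC(F)(F)Oc1ccc([C:3]#[N:4])cc1>>C[c:8]1[n:9][s:5][c:3](-c2ccc(OC(F)(F)F)cc2)[n:4]1` lie, and where does that place the step among its like?

Two bonds have to be made, C8-N4 and S5-C3, and no bond has to be broken outright; C8-N9 and N4-C3 stay in place and go down in order, each drawn as a triple bond in the reactants and as a ring bond in the product. The molecule `C[C:8]#[N+:9][S-:5]` holds a chain of C8, N9 and S5, with a triple bond drawn between C8 and N9, a positive formal charge on N9 and a negative formal charge on S5. The molecule `FC(F)(F)Oc1ccc([C:3]#[N:4])cc1` is a benzonitrile, and its cyano group consists of C3 and N4, joined by a triple bond. The product `C[c:8]1[n:9][s:5][c:3](-c2ccc(OC(F)(F)F)cc2)[n:4]1` is drawn without formal charges. Its ring is a five-membered thiadiazole, with two carbons, two nitrogens and one sulfur. The step drawn here, read from left to right, is a 1,3-dipolar cycloaddition of a nitrile sulfide to a nitrile.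

Take the reacting atoms in turn. C8, one end of the chain, bears a methyl group and has N9 as its other neighbour. S5, the other end of the chain, bears no group, and N9 is its only neighbour. N9 stands between C8 and S5 and bears no group either. In the second molecule, C3 bears the benzene ring, and that ring carries a trifluoromethoxy group in the para position to C3. N4 is the terminal atom of the cyano group and bears no group.

The new connections run crosswise: C8 joins N4, and S5 joins C3. In the product, the methyl group stands on C8, the ring carbon between N9 and N4. The substituted benzene ring stands on C3, the ring carbon between N4 and S5. N4 now links C8 and C3, and S5 now has two ring neighbours, N9 and C3. The methyl group and the benzene ring keep their attachments throughout, and the trifluoromethoxy group stands outside the bonds that change.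

Energies are electronic, at B3LYP-D3(BJ)/def2-SVP in the gas phase, counted from the complex of the two partners; how far a bond has come means the share made of its change in Wiberg bond order between the path's two ends. This step's barrier is 13.7 kcal/mol and its reaction energy -43.4 kcal/mol. The saddle point has C8-N4 at 2.07 Å (bond order 0.29) and S5-C3 at 2.65 Å (bond order 0.25). There the two forming bonds have come 22% of their way on the mean; in its class, 55 steps computed alike, the median is 20% and eight of ten lie between 17% and 22%: this step lies at the upper edge of that span, within a point of its end. Up to a reaction energy of -51.7 kcal/mol, their median, these steps make up the more downhill half, with saddle points at a median of 18%; the other half at 21%: in this class the bonds have come less far at the saddle points of the more downhill steps; this step is of the less downhill half. Beside two other classes computed alike, from the most downhill on, each with its median reaction energy and the median of how far the bonds have come at its saddle points: this step's class, 55 steps: -51.7 kcal/mol, 20%; a 1,3-dipolar cycloaddition of an azimine to an alkene, 202 steps: -29.3 kcal/mol, 39%; a loss of carbon dioxide from a 1,3,4-oxadiazol-2(3H)-one to a nitrile imine, 89 steps: +38.3 kcal/mol, 70%. Within 3 points of the median of this step's class: there lie eight of ten or more of its steps, and so much a next step of the class has to allow for; less far the more downhill that next step is.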